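The bonds to be made in `O=[N+]([O-])c1ccc([C:9]#[N+:3][CH2-:8])cc1.C[N:7]=[CH2:2]>>C[N:7]1[CH2:8][N:3]=[C:9](c2ccc([N+](=O)[O-])cc2)[CH2:2]1` are C9-C2 and C8-N7. The step drawn here, read from left to right, is a 1,3-dipolar cycloaddition of a nitrile ylide to an imine. No bond is drawn as breaking outright: C2-N7 drops to a single bond, and the triple bond between C9 and N3 becomes a double bond. The nitrile ylide is a chain of three heavy atoms. C8 is a methylene carbon with a formal negative charge, N3 carries a formal positive charge and is singly bonded to C8, and C9 stands at the other end of the triple bond. C9 bears a benzene ring, and that ring carries a nitro group at the position para to C9. In the imine, C2 is a methylene carbon and N7 bears a methyl group, the two atoms being joined by the double bond. What is new in the product is a five-membered ring of N7, C8, N3, C9 and C2. N3 is now a neutral imine nitrogen, doubly bonded to C9, and C8 is a neutral methylene carbon lying between N3 and N7. N7 is a neutral amine nitrogen that bears its methyl group and both ring methylene carbons, and C9 bears the aryl group, the double bond to N3 and the new bond to C2. Both barriers are electronic energies in the gas phase, counted from the separated molecules, on geometries from B3LYP-D3(BJ)/def2-SVP. The barrier of this step: 3.0 kcal/mol at B3LYP-D3(BJ)/def2-SVP; 4.9 kcal/mol at ωB97M-V/def2-TZVP; the move, +1.9 kcal/mol. The moves of 31 steps computed alike in its class have the median +2.3 kcal/mol; between +1.9 kcal/mol and +3.1 kcal/mol fall eight of ten moves: this step lies at the lower edge of that span. The class's median added to the barrier at B3LYP-D3(BJ)/def2-SVP estimates the barrier at ωB97M-V/def2-TZVP for a next step computed alike, 0.8 kcal/mol being the allowance: among the steps counted the allowance covered eight of ten or more. Left as it stands, this step's 3.0 kcal/mol at B3LYP-D3(BJ)/def2-SVP lies 1.9 kcal/mol from its barrier at ωB97M-V/def2-TZVP; the sum with the median, 5.3 kcal/mol, is 0.4 kcal/mol off, within the allowance. This step belongs to the 31 steps counted.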